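The forecaster's first thought, on seeing the two reactants side by side, would be of a four-centre exchange between two closed-shell molecules. Let us put the structures up so that we all look at the same thing. We have `C=[CH2:3]` and `[H]/N=[C:6](\C)[O:4]O` on the left, `[H]/N=[C:6](\C)[CH:3]=C` and `O[OH:4]` on the right. Reading the drawings: C3 is a vinylic carbon that carries H3, and C6 is the imine carbon that carries a methyl group and the peroxy oxygen O4. Between the two sides C6-C3 forms and O4-H3 forms, while C3-H3 breaks and C6-O4 breaks. The reacting atoms C3, H3, O4 and C6 form a ring of four atoms at the transition state.

Now the reasoning from the structures alone. The forecaster reasoned that a four-membered transition state with no catalyst and no solvent to steady any charge should be electronically unfavourable. It thought the vinylic bond to hydrogen strong and not acidic, so that it would offer no help. It reasoned that the hydroperoxy group should be a fair leaving group, and that the neighbouring imine nitrogen could support cationic character at C6. From this the forecaster expected a barrier of the kind it associated with gas-phase four-centre eliminations and substitutions. For the hydrogen, the forecaster pictured H3 in flight between C3 and O4, with both distances expected to be stretched. It argued that C3-H3 should be moderately stretched, and that O4-H3 should still be fairly long. The forecaster judged the energetics to be close to thermoneutral and both partial bonds to be alike in development, so it guessed a central transition state.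

Bond orders (Wiberg, IAO basis) and IAO charges are ours, at B3LYP-D3(BJ)/def2-SVP on the geometries of the RGD1 data set. The saddle point and the energies are that set's own: electronic energies at B3LYP-D3/TZVP in the gas phase, each side as the set optimised it, each molecule on its own. The set assigned the saddle point to this reaction with a trained classifier, and it reports no path followed from it at a DFT level.

We begin with the hydrogen in the ring. The optimised saddle point has a C3-H3 distance of 1.29 Å at the transition state. For this bond, the forecast of 1.30 Å for C3-H3 came out 0.01 Å too long, which counts as a hit. On the oxygen side of the same hydrogen we find an O4-H3 distance of 1.33 Å. The forecast of 1.35 Å for O4-H3 came out 0.02 Å too long, which counts as a hit. The two heavy-atom contacts of the ring come next: the geometry shows a C6-C3 distance of 1.86 Å and a C6-O4 distance of 1.76 Å.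

How far has each bond changed in this one picture? In bond-order terms, C6-C3 has made 49% of its change in bond order, and C6-O4 has made 50% of its change in bond order. For the two bonds to hydrogen, C3-H3 has made 52% of its change in bond order, and O4-H3 has made 37% of its change in bond order. On average the four forming and breaking bonds stand at 47% of their change in bond order. As to the look of the transition state, the blind forecast that the transition state would be central holds: the saddle point is central.

That leaves the energies. Between the two sides the calculation gives a reaction energy of 5.6 kcal/mol. For the way back there is a reverse barrier above the separate products that comes to 72.7 kcal/mol. In the forward direction we have a barrier above the separate reactants that comes to 78.3 kcal/mol. Against that number, the blind forecast of 70.0 kcal/mol for the barrier came out 8.3 kcal/mol too low.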